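`C[C:8]1=[CH:4][CH2:6][S:10](=O)(=O)[CH2:9][CH:1]=[C:3]1C(F)F>>C/[C:8]([CH:4]=[CH2:6])=[C:3](\C(F)F)[CH:1]=[CH2:9].O=[S:10]=O`

`C[C:8]1=[CH:4][CH2:6][S:10](=O)(=O)[CH2:9][CH:1]=[C:3]1c1ccoc1>>C/[C:8]([CH:4]=[CH2:6])=[C:3](\c1ccoc1)[CH:1]=[CH2:9].O=[S:10]=O`

The two reactions shown share their class: either one, taken from left to right as drawn, is a cheletropic loss of sulfur dioxide from a 2,7-dihydrothiepine 1,1-dioxide to a hexa-1,3,5-triene whose middle double bond is cis along the chain.

One group separates the two structures: the difluoromethyl member carries a difluoromethyl group on C3, and the 3-furyl member carries a 3-furyl group on that atom. On the left-hand side of each reaction stands one molecule, a seven-membered ring with a single sulfur atom that bears two oxygens. On the right-hand side stand two molecules: sulfur dioxide, which holds S10, and an open chain of six carbons, running C6, C4, C8, C3, C1, C9. C6-S10 and C9-S10 break, and the ring is gone. On the left, C6 and C9 are the two ring carbons bonded to S10; on the right, each is an end carbon of the chain. C6-C4, C8-C3 and C1-C9 rise to double bonds, while C4-C8 and C3-C1 drop to single bonds. No two atoms are bonded on the right that are unbonded on the left. The changed group stands on C3 on both sides, and C3 is itself an atom whose bonds change: its double bond is to C1 on the left and to C8 on the right. C1 stands between C3 and C9, and C8 and C4 stand between C3 and C6.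

A difference of 1.0 kcal/mol or less is too close to call; above that, the lower reaction energy is the more negative or less positive one; right-hand side less left-hand side, taken between the separate, relaxed molecules of the two sides: that is either member's reaction energy; what is compared throughout is the electronic reaction energy in the gas phase; at neither level is a structure relaxed again: reactants and products stand as optimised at B3LYP-D3(BJ)/def2-SVP. At M06-2X/def2-TZVP the difluoromethyl member shows a reaction energy of 25.8 kcal/mol, the 3-furyl member one of 24.2 kcal/mol: a difference of 1.6 kcal/mol, and the 3-furyl member lies lower. The reaction energies at ωB97M-V/def2-TZVP are 26.3 kcal/mol (the difluoromethyl member) and 24.3 kcal/mol (the 3-furyl member), so that the 3-furyl member lies 2.0 kcal/mol lower. On paper, the 3-furyl member's reaction forwards and the difluoromethyl member's backwards add up to an exchange, whose energy is the 3-furyl member's reaction energy less the difluoromethyl member's. The difluoromethyl member's reaction energy shifts by +0.5 kcal/mol between M06-2X/def2-TZVP and ωB97M-V/def2-TZVP; the 3-furyl member's shifts by +0.1 kcal/mol; the difference was -1.6 kcal/mol and becomes -2.0 kcal/mol: a change of 0.4 kcal/mol. The count for this class covers 128 pairs built from 92 reactions: a reaction energy shifts by 0.1 kcal/mol in the median, a difference by 0.2 kcal/mol (sizes only); eight in ten differences change by 0.4 kcal/mol at most; of 71 pairs with a lower member at M06-2X/def2-TZVP, that member is still the lower at ωB97M-V/def2-TZVP in 67, the other one in none, and the call is too close in 4; this pair was itself counted for the class. For one more pair from the class, take the difference as it stands at M06-2X/def2-TZVP and use that value at ωB97M-V/def2-TZVP: eight pairs out of ten stay within 0.4 kcal/mol; of the 71 ranked pairs the ranking survives in 67; single reaction energies are shifted no more than differences in this class: 0.1 kcal/mol against 0.2 kcal/mol in the median; what is measured is the change of level, not the error of either level. The rule, applied to this pair, misses by 0.4 kcal/mol, within the 0.4 kcal/mol allowed; the ranking is the same both times: the 3-furyl member lies lower at M06-2X/def2-TZVP and at ωB97M-V/def2-TZVP.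

How often such an estimate holds was counted on some computed cases of the class; for further cases it may hold less often.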